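How high is the barrier for this step, and how much does the number depend on the level of theory?

Let us begin with the drawing: `C[C:4]1=[CH:8][CH:6]=[C:2](c2ccccn2)[CH2:7][CH2:13]1.[CH:1]#[CH:11]>>C[c:4]1[cH:8][cH:6][c:2](-c2ccccn2)[cH:7][cH:13]1.[CH2:1]=[CH2:11]`. The left-hand molecule has a six-membered ring with a methyl group on C4 and a pyridine ring on C2. In that ring, C4-C8 and C6-C2 are drawn as double bonds. C7 stands next to C2, and C13 stands next to C4. These two saturated carbons are joined by C7-C13, and they hold the named hydrogens: H7 on C7, H13 on C13. The partner is the alkyne, with C1 and C11 joined by a triple bond.

Now read across the arrow. H7-C7 and C13-H13 break, while H7-C1 and H13-C11 form. On the right, the six-membered ring is a benzene ring that still carries the methyl group and the pyridine ring, and C1-C11 is drawn as a double bond.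

The step drawn here, read from left to right, is a transfer of two hydrogens from a cyclohexadiene to an alkyne, drawn as one step.

What does that cost, and what does it release? How far do those numbers differ from level to level? The saddle point and the minima on both sides were optimised at B3LYP-D3(BJ)/def2-SVP in the gas phase, and every other level here is a single point on those structures. Unless the sentence names something else, read every energy as electronic energy at B3LYP-D3(BJ)/def2-SVP in the gas phase and every barrier as measured from the separated molecules.

For this step the calculation finds a barrier that comes to 21.8 kcal/mol above the separated molecules, in electronic energy at B3LYP-D3(BJ)/def2-SVP in the gas phase. Between the two sides it has a reaction energy that comes to -51.8 kcal/mol between the separate, relaxed molecules of the two sides, in electronic energy at B3LYP-D3(BJ)/def2-SVP in the gas phase.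

What does ωB97M-V/def2-TZVP give on the same structures? The saddle point comes out with a barrier that comes to 32.4 kcal/mol above the separated molecules, in electronic energy at ωB97M-V/def2-TZVP//B3LYP-D3(BJ)/def2-SVP in the gas phase. The two sides stand apart by a reaction energy that comes to -47.3 kcal/mol between the separate, relaxed molecules of the two sides, in electronic energy at ωB97M-V/def2-TZVP//B3LYP-D3(BJ)/def2-SVP in the gas phase. In electronic energy in the gas phase, the change from B3LYP-D3(BJ)/def2-SVP to ωB97M-V/def2-TZVP//B3LYP-D3(BJ)/def2-SVP raises the barrier, counted from the separated molecules, by 10.6 kcal/mol.

And ωB97X-D/6-311+G(d,p), again as a single point? Here the saddle point has a barrier that comes to 30.1 kcal/mol above the separated molecules, in electronic energy at ωB97X-D/6-311+G(d,p)//B3LYP-D3(BJ)/def2-SVP in the gas phase. For the two sides the calculation has a reaction energy that comes to -47.8 kcal/mol between the separate, relaxed molecules of the two sides, in electronic energy at ωB97X-D/6-311+G(d,p)//B3LYP-D3(BJ)/def2-SVP in the gas phase. In electronic energy in the gas phase, the change from B3LYP-D3(BJ)/def2-SVP to ωB97X-D/6-311+G(d,p)//B3LYP-D3(BJ)/def2-SVP raises the barrier, counted from the separated molecules, by 8.3 kcal/mol.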